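`C[C:2]([O:7]/[CH:5]=N\N)=[CH2:4]`

Which bonds have to be made and broken between the labelled atoms, C5-C4 and C5-O7, in `C[C:2]([O:7]/[CH:5]=N\N)=[CH2:4]>>C[C:2](=[O:7])[CH2:4]/[CH:5]=N\N`? A class here gathers steps in which the same bonds change; in this step a carbon-carbon bond forms, a carbon-oxygen bond breaks, a carbon-oxygen single bond becomes a double bond and a carbon-carbon double bond becomes a single bond; its fellow members are steps that start from one molecule, from a public data set, recomputed here. Membership goes by the changing bonds and by which of them share an atom, not by what else the molecule bears; the largest member has 10 non-hydrogen atoms.

What is the reactant? It is one open-chain molecule whose heavy-atom spine runs from C4 through C2 and O7 to C5. C4 is a terminal methylene carbon, joined by a double bond to C2. C2 also bears a methyl group and the oxygen O7. O7 joins C2 to C5 by two single bonds. C5 bears one hydrogen and a double bond to a nitrogen, and that nitrogen carries a terminal amino group.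

Which atoms take part, and how do they stand to one another? C4 and C5 are the two ends of the spine, with C2 and O7 between them in the drawing. At the saddle point the reacting atoms C2, C4, C5 and O7 form a ring of four atoms.

What happens to each bond? The new bond C5-C4 forms and C5-O7 breaks, while C2-O7 rises to a double bond and C2-C4 drops to a single bond.

What is new in the product? It is a ketone with a hydrazone at the far end of its chain. O7 is now the carbonyl oxygen on C2, C4 is a methylene carbon between C2 and C5, and C5 bears its hydrogen, C4 and the double bond to nitrogen.

B3LYP-D3(BJ)/def2-SVP for energies, geometries and harmonic frequencies alike, an ideal gas at 298.15 K and 1 atm; in this class one molecule passes through the saddle point, and barriers count from the minimum at the reactant end of the path. From electronic to Gibbs free energy a barrier adds three changes: zero-point energy, thermal enthalpy, and entropy times minus the temperature. A correction of -2.9 kcal/mol leads from this step's barrier of 59.7 kcal/mol in electronic energy to 56.8 kcal/mol in free energy. A lone molecule gives up neither its translation nor much of its rotation on the way up, so the entropy term stays small: -0.3 kcal/mol.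

Among 79 steps of this class the correction runs from -3.5 kcal/mol to -0.3 kcal/mol in four cases of five, with -1.8 kcal/mol as its median; the step told here lies inside that range. An estimate for a further step of the class: its electronic barrier with 1.8 kcal/mol taken off, give or take 1.7 kcal/mol; at least four counted steps in five bear that out. Here: 57.9 kcal/mol with the median correction, 56.8 kcal/mol by the calculation: 1.1 kcal/mol apart, inside the margin.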